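Notes on the peracid pair, for later. The alkene `[CH2:4]=[CH:5]C(=O)OC(C)(C)C` carries its ester group on C5, and C4 is a plain methylene end. The oxidant `C[C:10](=[O:6])[O:8][OH:7]` carries a methyl group on C10, the carbonyl carbon. O6 is the carbonyl oxygen, O8 is the single-bonded oxygen on C10, and O7 is the outer oxygen, which holds H7. The whole step as drawn is `CC(C)(C)OC(=O)[CH:5]=[CH2:4].C[C:10](=[O:6])[O:8][OH:7]>>CC(C)(C)OC(=O)[C@H:5]1[CH2:4][O:7]1.C[C:10]([OH:6])=[O:8]`. C4-O7 and C5-O7 form, so the epoxide ring closes. O7-O8 and O7-H7 break, and H7-O6 forms.

The one change swaps the methyl group on C10 for a trifluoromethyl group, giving `[O:6]=[C:10]([O:8][OH:7])C(F)(F)F`. The alkene stays as it is. C10 gains and loses no bond as drawn, but it is bonded to O6 and O8, and both of those do.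

The forecaster reasoned that the ester group would deactivate the alkene, and that the oxidant would have to carry the reaction. The trifluoromethyl group was expected to pull electron density strongly and to make the departing carboxylate far more stable. That oxidant should then be the more electrophilic one. The forecaster concluded that the trifluoromethyl member would have the lower barrier and guessed a figure for the gap.

Unless the sentence names something else, read every energy as electronic energy at ωB97M-V/def2-TZVP on geometries from B3LYP-D3(BJ)/def2-SVP in the gas phase and every barrier as measured from the separated molecules. On the direction, the blind forecast that the trifluoromethyl member would have the lower barrier holds: the barrier in electronic energy above the separated molecules at ωB97M-V/def2-TZVP//B3LYP-D3(BJ)/def2-SVP in the gas phase for the trifluoromethyl member, 19.7 kcal/mol, is lower than that for the methyl member, 26.4 kcal/mol. The blind forecast of 4.0 kcal/mol for the gap by which the trifluoromethyl member would lie below the other, both barriers taken in electronic energy above the separated molecules at ωB97M-V/def2-TZVP//B3LYP-D3(BJ)/def2-SVP in the gas phase, came out 2.7 kcal/mol too small. Set side by side, the barrier in electronic energy above the separated molecules at ωB97M-V/def2-TZVP//B3LYP-D3(BJ)/def2-SVP in the gas phase of the methyl member lies 6.7 kcal/mol above that of the trifluoromethyl member.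

Now the transition states. The charges are IAO charges and the bond orders are of Wiberg's kind, in the IAO basis, at B3LYP-D3(BJ)/def2-SVP. The transition state is early in both members.

O6 sits on C10, and the bond to ask about here is H7-O6. H7-O6 stands at 15% of its change in bond order at the transition state of the methyl member, and H7-O6 stands at 10% of its change in bond order at the transition state of the trifluoromethyl member. O8 is the other oxygen on C10, and its reacting bond is O7-O8. The two members are about the same in the share of its change in bond order that C5-O7 has made, the share of its change in bond order that O7-H7 has made, the share of its change in bond order that O7-O8 has made, the charge on C4, the charge on O7 and the charge on H7, all at the transition state. At C4 the two members part: the share of its change in bond order that C4-O7 has made at the transition state of the trifluoromethyl member, 38%, is smaller than that at the transition state of the methyl member, 46%.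

Bond against bond, O7-O8 and C4-O7 are about equally far along at the transition state of the methyl member, and at the transition state of the methyl member, O7-O8 is further along than C5-O7. On the trifluoromethyl side, at the transition state of the trifluoromethyl member, H7-O6 is less advanced than C4-O7, and O7-O8 is further along than O7-H7 at the transition state of the trifluoromethyl member.

Charges next, starting beside the changed group: the charge on O6 at the transition state of the trifluoromethyl member, -0.48 e, is more positive than that at the transition state of the methyl member, -0.52 e. The second oxygen on C10 shows -0.32 e on O8 at the transition state of the methyl member against -0.30 e on O8 at the transition state of the trifluoromethyl member. Over at the ester-bearing alkene carbon, the calculation has -0.11 e on C5 at the transition state of the methyl member and -0.09 e on C5 at the transition state of the trifluoromethyl member.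

The step ends at the epoxide and the acid, and there the reaction energy in electronic energy between the separate, relaxed molecules of the two sides at ωB97M-V/def2-TZVP//B3LYP-D3(BJ)/def2-SVP in the gas phase for the methyl member, -46.3 kcal/mol, is higher than that for the trifluoromethyl member, -49.7 kcal/mol. Last, the two barriers once again: the barrier in electronic energy above the separated molecules at B3LYP-D3(BJ)/def2-SVP in the gas phase for the trifluoromethyl member, 7.6 kcal/mol, is lower than that for the methyl member, 12.7 kcal/mol.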